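In which two ways can `C1CC1[N+:1](=[CH2:9])[O-:4]` add across the triple bond of `CC(=O)OC[C:2]#[C:5]C`, and what does the calculation say about the two transition states and their barriers?

Two new bonds have to be made, and the atoms that take them differ between the two ways. The methylene carbon C9 must bond to one carbon of the triple bond, and the oxygen O4 must bond to the other. Path 2 makes C9-C2 and O4-C5; path 1 makes C9-C5 and O4-C2. Nothing drawn has to break outright: on either path C9-N1 drops to a single bond, and C2-C5 is reduced from a triple bond to a double bond. As drawn, N1 carries a formal positive charge and O4 a formal negative charge, and both are neutral in the products. N1 keeps its cyclopropyl ring throughout. C2 carries the methylene group that holds the acetate ester, and C5 carries a methyl group. These two substituents tell the carbons of the triple bond apart.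

Path 2 is drawn as `C1CC1[N+:1](=[CH2:9])[O-:4].CC(=O)OC[C:2]#[C:5]C>>CC(=O)OC[C:2]1=[C:5](C)[O:4][N:1](C2CC2)[CH2:9]1`. In its product, `CC(=O)OC[C:2]1=[C:5](C)[O:4][N:1](C2CC2)[CH2:9]1`, the ring runs from C2 through C5, O4, N1 and C9 back to C2, with the methyl-bearing C5 bonded to oxygen. Path 1 is drawn as `C1CC1[N+:1](=[CH2:9])[O-:4].CC(=O)OC[C:2]#[C:5]C>>CC(=O)OC[C:2]1=[C:5](C)[CH2:9][N:1](C2CC2)[O:4]1`. In its product, `CC(=O)OC[C:2]1=[C:5](C)[CH2:9][N:1](C2CC2)[O:4]1`, the ring runs from C2 through O4, N1, C9 and C5 back to C2, with the ester-bearing C2 bonded to oxygen. Each product holds a five-membered ring, with O4 next to N1.

Three questions come first. How long are the new bonds at each transition state? How far along its path does each transition state stand? And do the two barriers separate the two ways of adding, or do they leave the matter open?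

Take path 2 first, where the reacting atoms form a ring of five atoms at the transition state. The calculation places C9-C2 at 2.12 Å and O4-C5 at 2.18 Å at the transition state of path 2. On path 1 the reacting atoms also form a ring of five atoms, with C9 meeting C5 and O4 meeting C2, and the optimised structure shows C9-C5 at 2.13 Å and O4-C2 at 2.15 Å at the transition state of path 1.

How far have these bonds come? For the terms used from here on, charges are IAO charges and bond orders are Wiberg bond orders in the IAO basis, at B3LYP-D3(BJ)/def2-SVP. The transition state is early in both paths.

How high are the two barriers? Energies are given in electronic energy at ωB97M-V/def2-TZVP//B3LYP-D3(BJ)/def2-SVP in the gas phase and a barrier is counted from the separated molecules, unless something else is named. For this pair of saddle points, the barrier in electronic energy above the separated molecules at ωB97M-V/def2-TZVP//B3LYP-D3(BJ)/def2-SVP in the gas phase on path 1, 12.7 kcal/mol, and that on path 2, 12.2 kcal/mol, are about the same. Set side by side, the barrier in electronic energy above the separated molecules at ωB97M-V/def2-TZVP//B3LYP-D3(BJ)/def2-SVP in the gas phase of path 2 and that of path 1 lie 0.5 kcal/mol apart, which counts as about the same. Path 2 and path 1 lie too close to name a winner.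

Where do the two transition states part? C9 and O4 are the atoms that the molecule with N1 brings to both paths, and the two paths are about the same in the charge on C9 and the charge on O4, all at the transition state. The two carbons of the triple bond are the atoms that change partners between the paths. In path 2, C2 meets C9 and C5 meets O4, and the structure carries -0.14 e on C2 at the transition state of path 2 beside 0.04 e on C5. In path 1, C5 meets C9 and C2 meets O4, and the charges are -0.07 e on C5 at the transition state of path 1 and -0.02 e on C2.

What of the two rings themselves? The reaction energy in electronic energy between the separate, relaxed molecules of the two sides at ωB97M-V/def2-TZVP//B3LYP-D3(BJ)/def2-SVP in the gas phase on path 1, -52.2 kcal/mol, is higher than that on path 2, -54.8 kcal/mol. A second pair of barrier figures belongs to the same two saddle points: the barrier in electronic energy above the separated molecules at B3LYP-D3(BJ)/def2-SVP in the gas phase on path 1, 7.2 kcal/mol, and that on path 2, 6.6 kcal/mol, are about the same.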